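`CC/[CH:9]=[CH:5]/[CH:2]=[CH2:4].O=[N+]([O-])[C:1]#[C:6]C(F)(F)F>>CC[C@@H:9]1[CH:5]=[CH:2][CH2:4][C:1]([N+](=O)[O-])=[C:6]1C(F)(F)F`

`O=[N+]([O-])/[CH:9]=[CH:5]/[CH:2]=[CH2:4].O=[N+]([O-])[C:1]#[C:6]C(F)(F)F>>O=[N+]([O-])[C@@H:9]1[CH:5]=[CH:2][CH2:4][C:1]([N+](=O)[O-])=[C:6]1C(F)(F)F`

One class holds both reactions shown: taken from left to right as drawn, either one is a Diels-Alder reaction with an alkyne as the dienophile.

One group is swapped: the ethyl member carries an ethyl group on C9 of the open-chain diene, and the nitro member carries a nitro group on that carbon. The diene is a chain of four carbons, C4, C2, C5 and C9, with double bonds C4-C2 and C5-C9, and C4 is a methylene end. Its partner on the left-hand side, the same molecule in both members, is an alkyne: C1 and C6 are joined by a triple bond, with a nitro group on C1 and a trifluoromethyl group on C6.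

On the right-hand side of each reaction stands a single molecule with a six-membered carbon ring made of C9, C5, C2, C4, C1 and C6. Two new bonds close that ring: C4-C1 forms, and C9-C6 forms. No bond between the labelled atoms breaks outright. C4-C2 drops to a single bond, C5-C9 drops to a single bond, and C2-C5 rises to a double bond. C1-C6 goes from a triple to a double bond.

The changed group sits directly on an atom whose bonds change. On the left-hand side C9 is a double-bonded end of the diene; on the right-hand side it is a ring carbon singly bonded to C5 and C6. The ring of the nitro member's product thus carries two nitro groups, on C9 and C1.

Only the medium changes; the reaction energies stay electronic and at B3LYP-D3(BJ)/def2-SVP; which member has the lower, that is the more negative, reaction energy is said only for differences above 1.0 kcal/mol; right-hand side less left-hand side, taken between the separate, relaxed molecules of the two sides: that is either member's reaction energy; the same structures, those optimised in the gas phase, are used in both media.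

Taken in the gas phase, the reaction energy is -86.5 kcal/mol in the ethyl member's case and -81.5 kcal/mol in the nitro member's: a difference of 5.0 kcal/mol, and the ethyl member lies lower.

For the reaction energy in a conductor-like polarizable continuum model of toluene the calculation returns -86.8 kcal/mol for the ethyl member and -81.2 kcal/mol for the nitro member: the ethyl member is lower in reaction energy by 5.6 kcal/mol.

The difference, the nitro member's reaction energy less the ethyl member's, is what a formal exchange would cost or give: the nitro member's reaction forwards together with the ethyl member's backwards.

The shifts from the gas phase to the conductor-like model of toluene are -0.3 kcal/mol (the ethyl member) and +0.3 kcal/mol (the nitro member): the difference goes from +5.0 kcal/mol to +5.6 kcal/mol, a change of 0.6 kcal/mol.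

In this class, where 112 pairs of 157 reactions are counted, one reaction energy shifts by 0.5 kcal/mol and a pair's difference by 0.2 kcal/mol (median sizes); in eight pairs out of ten the difference changes by 0.4 kcal/mol at most; ranking is possible in the gas phase for 92 pairs: in the conductor-like model of toluene the ranking comes out the same in 87, opposite in none, too close to call in 5; the pairs counted for the class include this pair.

For one more pair from the class, estimate the difference in the conductor-like model of toluene by the one in the gas phase; eight times out of ten the two lie within 0.4 kcal/mol; the ranking is kept in 87 of 92 ranked pairs; single reaction energies are shifted at least twice as much, 0.5 kcal/mol against 0.2 kcal/mol in the median; the accuracy of the continuum model is not what these counts test.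

In this pair the difference changes by 0.6 kcal/mol, outside the rule's 0.4 kcal/mol; the ranking is the same both times: the ethyl member lies lower in the gas phase and in the conductor-like model of toluene.

How often such an estimate holds was counted on some computed cases of the class; for further cases it may hold less often.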